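In `C[N+:2](=[CH2:3])[N-:8]C(=O)C(F)(F)F.C/[CH:1]=[CH:5]/C>>C[N:2]1[CH2:3][C@H:1](C)[C@@H:5](C)[N:8]1C(=O)C(F)(F)F` the nitrogen N8 carries a trifluoroacetyl group and a formal negative charge, and its neighbour N2 carries a methyl group and a formal positive charge. C3 is a methylene end joined to N2 by a double bond, and each of the alkene carbons C1 and C5 bears one methyl group. The bonds C3-C1 and N8-C5 form, while C3-N2 and C1-C5 each drop to a single bond. The drawn product holds a five-membered ring with two adjacent nitrogen atoms.

As drawn, from left to right, this step is a 1,3-dipolar cycloaddition of an azomethine imine to an alkene.

From the structures the forecaster reasoned that the trifluoroacetyl group would spread the negative charge of the dipole into its carbonyl. That delocalisation should make N8 a poorer nucleophilic end and raise the barrier. The orbital match with the unactivated alkene should be mediocre, and a methyl group on each reacting carbon should add some cost at both new bonds. The forecaster argued that trading two pi bonds for two sigma bonds should make the reaction strongly downhill. It thought that the lost dipole stabilisation and the eclipsing around the new ring would take some of that back.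

Unless the sentence names something else, read every energy as electronic energy at ωB97M-V/def2-TZVP on geometries from B3LYP-D3(BJ)/def2-SVP in the gas phase and every barrier as measured from the separated molecules. The calculation gives an 11.6 kcal/mol barrier at ωB97M-V/def2-TZVP//B3LYP-D3(BJ)/def2-SVP in the gas phase, in electronic energy, above the separated molecules. The blind forecast of 19.0 kcal/mol for the barrier in electronic energy above the separated molecules at ωB97M-V/def2-TZVP//B3LYP-D3(BJ)/def2-SVP in the gas phase lies 7.4 kcal/mol over the calculated value.

The same saddle point can be quoted in other kinds of energy. With zero-point energy included, it carries a 13.1 kcal/mol barrier at ωB97M-V/def2-TZVP//B3LYP-D3(BJ)/def2-SVP in the gas phase, in electronic energy with zero-point energy, above the separated molecules. Enthalpy comes next, with a 12.5 kcal/mol barrier at ωB97M-V/def2-TZVP//B3LYP-D3(BJ)/def2-SVP in the gas phase, in enthalpy, above the separated molecules. In free energy the figure is a 26.5 kcal/mol barrier at ωB97M-V/def2-TZVP//B3LYP-D3(BJ)/def2-SVP in the gas phase, in free energy (harmonic, 1 atm), above the separated molecules. Treating the low modes after Grimme yields a 26.6 kcal/mol barrier at ωB97M-V/def2-TZVP//B3LYP-D3(BJ)/def2-SVP in the gas phase, in free energy (low modes after Grimme, 1 atm), above the separated molecules.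

The standard state of a free energy for dissolved species is a fixed molar concentration of each species, where the gas-phase convention fixes a pressure. On that molar footing the harmonic figure is a 24.6 kcal/mol barrier at ωB97M-V/def2-TZVP//B3LYP-D3(BJ)/def2-SVP in the gas phase, in free energy (harmonic, 1 M), above the separated molecules. With low modes after Grimme, the same footing yields a 24.7 kcal/mol barrier at ωB97M-V/def2-TZVP//B3LYP-D3(BJ)/def2-SVP in the gas phase, in free energy (low modes after Grimme, 1 M), above the separated molecules.

Up to here the count has begun at the separated molecules. The two partners also form a complex at the reactant end of the path, and the count can begin there. From that complex the calculation has a 13.0 kcal/mol barrier at ωB97M-V/def2-TZVP//B3LYP-D3(BJ)/def2-SVP in the gas phase, in electronic energy, above the complex of the two partners. In free energy, this zero yields a 16.9 kcal/mol barrier at ωB97M-V/def2-TZVP//B3LYP-D3(BJ)/def2-SVP in the gas phase, in free energy (harmonic, 1 atm), above the complex of the two partners.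

The remaining question is where the step leads. The path ends with a reaction energy of -39.2 kcal/mol at ωB97M-V/def2-TZVP//B3LYP-D3(BJ)/def2-SVP in the gas phase, in electronic energy, between the minima at the two ends of the path. The geometry level records a reaction energy of -35.6 kcal/mol at B3LYP-D3(BJ)/def2-SVP in the gas phase, in electronic energy, between the minima at the two ends of the path. The two sides as separate molecules have a reaction energy of -47.8 kcal/mol at ωB97M-V/def2-TZVP//B3LYP-D3(BJ)/def2-SVP in the gas phase, in electronic energy, between the separate, relaxed molecules of the two sides. The blind forecast of -33.0 kcal/mol for the reaction energy in electronic energy between the separate, relaxed molecules of the two sides at ωB97M-V/def2-TZVP//B3LYP-D3(BJ)/def2-SVP in the gas phase lies 14.8 kcal/mol over the calculated value.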